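`CS[C:5](=[S:4])[O:7][CH2:9][CH2:1]c1ccc(C(C)=O)cc1>>CS[C:5]([SH:4])=[O:7].CC(=O)c1ccc([CH:1]=[CH2:9])cc1`

`CS[C:5](=[S:4])[O:7][CH2:9][CH2:1]CC#N>>CS[C:5]([SH:4])=[O:7].N#CC[CH:1]=[CH2:9]`

The two reactions shown share their class: either one, taken from left to right as drawn, is a Chugaev elimination.

The single change between the two structures is the group on C1: a 4-acetylphenyl group in the 4-acetylphenyl member and a cyanomethyl group in the cyanomethyl member. The left-hand side of each reaction holds one molecule. In it, O7 links C5 to C9, and C9 is bonded to C1, which bears H1, another hydrogen and the changed group. C5 also carries S4 and a methylthio group. The right-hand side holds two molecules: one contains C5, S4, O7 and H1, and the other is an alkene that contains C9, C1 and the changed group. The same bonds change in both reactions. The H1-S4 bond forms. The H1-C1 bond breaks, and the C9-O7 bond breaks. C1-C9 rises to a double bond, O7-C5 rises to a double bond, and C5-S4 drops to a single bond. The changed group stands on C1, an atom whose bonds change, on both sides of each reaction. In the 4-acetylphenyl member, a ring carbon is bonded directly to C1, and the acetyl group stands at the opposite position of the six-membered ring. In the cyanomethyl member, a methylene carbon is bonded directly to C1, and this methylene carbon carries the cyano group.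

The reaction energies compared are electronic ones, from the single level B3LYP-D3(BJ)/def2-SVP; one definition serves both members: right-hand side less left-hand side, taken between the separate, relaxed molecules of the two sides; the structures of reactants and products were optimised once, in the gas phase, and both media use them; lower means more negative or less positive, and a lower member is named only where the two differ by more than 1.0 kcal/mol.

Taken in the gas phase, the reaction energy is 11.9 kcal/mol in the 4-acetylphenyl member's case and 16.0 kcal/mol in the cyanomethyl member's, so that the 4-acetylphenyl member lies 4.1 kcal/mol lower.

In a conductor-like polarizable continuum model of acetonitrile the reaction energy of the 4-acetylphenyl member is 10.8 kcal/mol and that of the cyanomethyl member 15.6 kcal/mol: the 4-acetylphenyl member is lower in reaction energy by 4.8 kcal/mol.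

Run the cyanomethyl member's reaction forwards and the 4-acetylphenyl member's backwards, on paper: the energy of that exchange is the cyanomethyl member's reaction energy less the 4-acetylphenyl member's.

The shifts from the gas phase to the conductor-like model of acetonitrile are -1.1 kcal/mol (the 4-acetylphenyl member) and -0.4 kcal/mol (the cyanomethyl member); that takes the difference from +4.1 kcal/mol to +4.8 kcal/mol: a change of 0.7 kcal/mol.

For this class the count runs over 75 pairs, which draw on 92 reactions: signs aside, the median is 0.9 kcal/mol for a reaction energy's shift and 0.5 kcal/mol for a difference's change, and 1.0 kcal/mol bounds the change in eight pairs out of ten; of 61 pairs with a lower member in the gas phase, that member is still the lower in the conductor-like model of acetonitrile in 57, the other one in none, and the call is too close in 4; this pair was itself counted.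

If a further pair from the class is to be judged, take the difference in the conductor-like model of acetonitrile to be its value in the gas phase: within 1.0 kcal/mol of that value eight times out of ten; of the 61 ranked pairs the ranking survives in 57; single reaction energies are shifted more, but less than twice as much: 0.9 kcal/mol against 0.5 kcal/mol in the median; agreement between the two settings is counted; the accuracy of the continuum model is a separate matter.

For this pair the rule is off by 0.7 kcal/mol, a miss within the 1.0 kcal/mol that covers eight pairs in ten; and the 4-acetylphenyl member keeps the lower reaction energy from the gas phase to the conductor-like model of acetonitrile.

How often such an estimate holds was counted on some computed cases of the class; for further cases it may hold less often.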